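`COC(=O)[C:6]1=[CH:3][CH:5]=[CH:9]C1.FC(F)(F)[CH:2]=[O:4]`

Look at the ring of six reacting atoms with me: C9, C5, C3 and C6 of the diene `COC(=O)C1=CC=CC1`, then O4 and C2 of the aldehyde `O=CC(F)(F)F`. With labels the whole step is `COC(=O)[C:6]1=[CH:3][CH:5]=[CH:9]C1.FC(F)(F)[CH:2]=[O:4]>>COC(=O)[C@@:6]12C[C@@H:9]([CH:5]=[CH:3]1)[C@H:2](C(F)(F)F)[O:4]2`. Two bonds form. C9-C2 is a new bond between carbons, and C6-O4 is a new bond that ties the oxygen to the ring carbon bearing the ester group. C9-C5 drops to a single bond, C3-C6 drops to a single bond, C2-O4 drops to a single bond, and C5-C3 rises to a double bond. The diene is s-cis, and the approach treated is the exo one. The product is the bicycle `COC(=O)[C@]12C=C[C@H](C1)[C@H](C(F)(F)F)O2`.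

How high is the barrier? You will see that this question has several answers for one saddle point. What does each kind of energy give, and what does each level of theory give? A convention comes before anything else: unless something else is named, an energy here is an electronic energy at ωB97M-V/def2-TZVP on geometries from B3LYP-D3(BJ)/def2-SVP in the gas phase, and a barrier is counted from the separated molecules.

In that convention the calculation finds a 15.5 kcal/mol barrier in electronic energy above the separated molecules at ωB97M-V/def2-TZVP//B3LYP-D3(BJ)/def2-SVP in the gas phase.

Now walk through the kinds of energy. Zero-point energy is the vibrational energy that a molecule keeps even in its ground vibrational state. With it included you have a 17.6 kcal/mol barrier in electronic energy with zero-point energy above the separated molecules at ωB97M-V/def2-TZVP//B3LYP-D3(BJ)/def2-SVP in the gas phase. The thermal terms then lead to a 16.7 kcal/mol barrier in enthalpy above the separated molecules at ωB97M-V/def2-TZVP//B3LYP-D3(BJ)/def2-SVP in the gas phase. What about the free energy? The computed value is a 31.3 kcal/mol barrier in free energy (harmonic, 1 atm) above the separated molecules at ωB97M-V/def2-TZVP//B3LYP-D3(BJ)/def2-SVP in the gas phase. As a shift, going from electronic energy to free energy (harmonic, 1 atm) at B3LYP-D3(BJ)/def2-SVP in the gas phase raises the barrier, counted from the separated molecules, by 15.8 kcal/mol. Treat the low modes differently and you obtain a 32.0 kcal/mol barrier in free energy (low modes after Grimme, 1 atm) above the separated molecules at ωB97M-V/def2-TZVP//B3LYP-D3(BJ)/def2-SVP in the gas phase. Change the standard state, and the harmonic treatment has a 29.4 kcal/mol barrier in free energy (harmonic, 1 M) above the separated molecules at ωB97M-V/def2-TZVP//B3LYP-D3(BJ)/def2-SVP in the gas phase, while the other treatment has a 30.1 kcal/mol barrier in free energy (low modes after Grimme, 1 M) above the separated molecules at ωB97M-V/def2-TZVP//B3LYP-D3(BJ)/def2-SVP in the gas phase.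

Next, keep the geometries and change the level of theory. What comes out? Side by side, with the saddle point and the minima on both sides kept as optimised at B3LYP-D3(BJ)/def2-SVP, the barrier in electronic energy above the separated molecules in the gas phase comes to 11.0 kcal/mol at B3LYP-D3(BJ)/def2-SVP, 17.6 kcal/mol at B3LYP/6-31G(d), 14.6 kcal/mol at M06-2X/6-311+G(d,p), 13.5 kcal/mol at ωB97X-D/def2-SVP and 15.5 kcal/mol at ωB97M-V/def2-TZVP. Read as shifts against the level of the geometry, going from B3LYP-D3(BJ)/def2-SVP to B3LYP/6-31G(d)//B3LYP-D3(BJ)/def2-SVP, in electronic energy in the gas phase, raises the barrier, counted from the separated molecules, by 6.6 kcal/mol. Likewise, going from B3LYP-D3(BJ)/def2-SVP to M06-2X/6-311+G(d,p)//B3LYP-D3(BJ)/def2-SVP, in electronic energy in the gas phase, raises the barrier, counted from the separated molecules, by 3.7 kcal/mol, and going from B3LYP-D3(BJ)/def2-SVP to ωB97X-D/def2-SVP//B3LYP-D3(BJ)/def2-SVP, in electronic energy in the gas phase, raises the barrier, counted from the separated molecules, by 2.6 kcal/mol.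

The medium is the remaining item. For acetonitrile, going from the gas phase to a conductor-like polarizable continuum model of acetonitrile at B3LYP-D3(BJ)/def2-SVP, in electronic energy, moves the barrier, counted from the separated molecules, by 0.3 kcal/mol, which counts as about the same, and going from the gas phase to the SMD (solvation model based on density) continuum model of acetonitrile at B3LYP-D3(BJ)/def2-SVP, in electronic energy, moves the barrier, counted from the separated molecules, by 0.1 kcal/mol, which counts as about the same. For toluene, going from the gas phase to a conductor-like polarizable continuum model of toluene at B3LYP-D3(BJ)/def2-SVP, in electronic energy, moves the barrier, counted from the separated molecules, by 0.0 kcal/mol, which counts as about the same, and going from the gas phase to the SMD (solvation model based on density) continuum model of toluene at B3LYP-D3(BJ)/def2-SVP, in electronic energy, moves the barrier, counted from the separated molecules, by 0.5 kcal/mol, which counts as about the same.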